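`O=[N+]([O-])c1cccc([C@H]2C[C@@H]2[C:3](c2ccncc2)=[O:8])c1.[MnH:4]<-1<-2(<-[P:2](C)(CC[NH:1]2CC[P:5]1(C)C)C)(<-[C-]#[O+])<-[C-]#[O+]`

Start with the groups next to the metal, Mn4, in this manganese hydride and its ketone partner: `O=[N+]([O-])c1cccc([C@H]2C[C@@H]2[C:3](c2ccncc2)=[O:8])c1.[MnH:4]<-1<-2(<-[P:2](C)(CC[NH:1]2CC[P:5]1(C)C)C)(<-[C-]#[O+])<-[C-]#[O+]>>[Mn+:4]<-1<-2(<-[C-]#[O+])(<-[C-]#[O+])<-[NH:1](CC[P:5]1(C)C)CC[P:2]2(C)C.O=[N+]([O-])c1cccc([C@H]2C[C@@H]2[C@H:3](c2ccncc2)[O-:8])c1`. At the start Mn4 holds two carbon monoxide ligands and an amine pincer with two dimethylphosphino arms. H4 sits on Mn4 and H1 sits on the pincer nitrogen N1, while the ketone carbon C3 carries O8, a nitrogen-bearing aromatic ring and a three-membered carbon ring with a nitroaryl group on it. The change drawn is a hydride transfer from manganese to a carbonyl carbon, which gives an ion pair. By the drawing, C3-H4 forms while Mn4-H4 breaks. A neural network potential named OrbMol v2 supplied both energies and geometries. The two drawn molecules form one complex at the start.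

The forecaster had the drawing, the kind of step, the method and a note on the starting form, but no number. The forecaster judged H4 quite hydridic, on an electron-rich metal where the phosphine arms and the amine donate strongly and the carbon monoxide ligands withdraw only moderately. It reasoned that the electron-poor ring on C3 made the ketone a good acceptor and would stabilise the growing alkoxide, with the cyclopropane and the distant nitroaryl group adding only minor effects. It expected H1 to hydrogen-bond to O8 as charge built, which would organise the saddle point and lower the barrier substantially, even though H1 does not transfer. It judged charge separation in the gas phase costly but reasoned that the pair stayed in contact, the alkoxide held by H1 beside the open site of the cationic metal, and it therefore expected a moderate uphill energy rather than the large penalty of free ions. It placed the barrier only modestly above that product, reasoning that the reverse collapse of hydride from the alkoxide onto the open cationic metal was easy. Because it took the step as uphill, it expected a somewhat late saddle point, with Mn4-H4 well stretched and C3-H4 well advanced but still above its final length.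

Here is what the calculation found. Only this step of the cycle was computed. The complex was computed as a singlet at all three points. OrbMol v2 aims to copy ωB97M-V/def2-TZVPD; a small network taught at this level on similar steps corrected its electronic energies. Zero-point energy is left out of the electronic energies, while a hydrogen moves in this step. Gas-phase electronic energy is meant, measured from the starting form. The hydride transfer takes a climb of 5.6 kcal/mol to the saddle point. The barrier counts from a single arrangement and conformer of the partners, and a lower one may exist. On the barrier the forecaster gave 13.0 kcal/mol, which is 7.4 kcal/mol too high. The step ends 1.6 kcal/mol below its start. The guess for end minus start, 7.0 kcal/mol, ended up 8.6 kcal/mol too high.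

Now the geometry of the saddle point. C3-H4 measures 1.67 Å at the saddle, and for C3-H4 in the transition state the forecast was 1.60 Å, 0.07 Å too short. Mn4-H4 comes to 1.72 Å at the saddle, and on Mn4-H4 in the transition state the forecaster offered 1.78 Å, which is 0.06 Å too long. O8-C3 measures 1.25 Å at the saddle. N1-H1 measures 1.03 Å at the transition state, and at the saddle point O8···H1 stands at 1.80 Å. At the transition state Mn4-N1 is 2.14 Å, and Mn4-P2 is 2.25 Å in the transition structure. Mn4-P5 reads 2.27 Å at the saddle point.

Last, the end of the step. At the end H1 is still on N1 and holds O8, and the two ions lie together as a pair. At the end H4 still bridges to Mn4, although the drawing gives no bond. No bond lengths are given for the start and the end, as too few were checked.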